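On seeing `C[C:4](=O)[CH:2](O)/[C:9](C)=[CH:1]/C>>C[C:4](=O)[CH:1](C)/[C:9](C)=[CH:2]\O`, the forecaster thought of a thermal shift of an acyl group across an allylic framework. Let us read the drawing slowly, here at the board, before we go on with that thought. On the left, C4 is the acetyl carbon, and it sits on C2, the carbon that bears the hydroxyl group. C2 is joined to C9, which carries a methyl group and is double-bonded to C1, and C1 carries a methyl group of its own. On the right, C4 sits on C1, and C2 has become the end of an enol. We can name the changes straight from the two drawings: C1-C4 forms, C4-C2 breaks, C9-C2 rises to a double bond and C1-C9 drops to a single bond.

Now we follow the forecaster. The forecaster reasoned that a shift of a saturated carbon through this kind of geometry would be orbitally awkward. It reasoned that the low-lying carbonyl pi system of the acetyl group could accept electron density from the allyl fragment. The forecaster argued that the oxygen lone pair should stabilise positive character on C2. The forecaster concluded that these two helps should temper the orbital awkwardness of the shift.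

For the geometry, the forecaster judged C1 and C2 to be roughly comparable partners for the migrating acetyl group. It expected a nearly symmetric pair of partial bonds. The forecaster reasoned that the hydroxyl group on C2 should let the breaking bond lengthen somewhat before the new bond is well formed. It expected C1-C4 to be a little longer than C4-C2 at the transition state. The forecaster judged a ketone-alcohol and a ketone-enol to be of similar energy type. It concluded that the transition state should sit centrally along the path.

Let us turn to the calculation. The level is ωB97M-V/def2-TZVP//B3LYP-D3(BJ)/def2-SVP in the gas phase and the energies are given in electronic energy, unless something else is named; a barrier is counted from the minimum at the reactant end of the path. The climb comes out as a 62.4 kcal/mol barrier in electronic energy above the minimum at the reactant end of the path at ωB97M-V/def2-TZVP//B3LYP-D3(BJ)/def2-SVP in the gas phase. The blind forecast of 39.0 kcal/mol for the barrier in electronic energy above the minimum at the reactant end of the path at ωB97M-V/def2-TZVP//B3LYP-D3(BJ)/def2-SVP in the gas phase came out 23.4 kcal/mol too low. For the step as a whole we have a reaction energy of -1.7 kcal/mol in electronic energy between the minima at the two ends of the path at ωB97M-V/def2-TZVP//B3LYP-D3(BJ)/def2-SVP in the gas phase.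

Next, the geometry. At the transition state the reacting atoms form a ring of four atoms. The optimised saddle point has C1-C4 measuring 2.15 Å at the transition state. The forecast of 2.20 Å for C1-C4 came out 0.05 Å too long, which counts as a hit. On the other side of C4 we start from C4-C2 measuring 1.54 Å at the reactant end of the path and arrive at C4-C2 measuring 2.16 Å at the transition state. The forecast of 2.10 Å for C4-C2 came out 0.06 Å too short, which counts as a hit. C1-C4 at the transition state, 2.15 Å, and C4-C2, 2.16 Å, are about the same. On the product side, the calculation leaves C1-C4 measuring 1.54 Å at the product end of the path.

Now the electrons. The charges are IAO charges and the bond orders are of Wiberg's kind, in the IAO basis, at B3LYP-D3(BJ)/def2-SVP. Around C4 we find C1-C4 with a bond order of 0.32 at the transition state and C4-C2 with a bond order of 0.32. Along the allyl frame we find C9-C2 with a bond order of 1.20 and C1-C9 with a bond order of 1.23. For the charges, we begin from C4 with a charge of 0.39 e at the reactant end of the path and C1 with a charge of -0.15 e. The saddle point then carries C4 with a charge of 0.36 e at the transition state and C1 with a charge of -0.23 e.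

How far has each bond come? C1-C4 stands at 33% of its change in bond order, and C4-C2 stands at 67% of its change in bond order. C4-C2 is further along than C1-C4 at the transition state. Along the path the bonds change in one stage. The two forming and breaking bonds have made 50% of their change in bond order on average at the transition state. The blind forecast that the transition state would be central holds: this is a central transition state.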